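The reaction `C[O:1][CH2:7][C:8]1(C)C[CH2:2]1>>C[O:1][C:8]1(C)C[CH2:2][CH2:7]1` starts from an ether: oxygen O1 carries a methyl group and the methylene carbon C7, and C7 is attached to C8, a quaternary carbon of a cyclopropane ring. This step is classed by the bonds that change in it: a carbon-carbon bond forms, a carbon-oxygen bond forms, a carbon-carbon bond breaks and a carbon-oxygen bond breaks; the other members are steps that start from one molecule, taken from two public data sets and computed anew, that share this pattern. Membership goes by the changing bonds and by which of them share an atom, not by what else the molecule bears; the largest member has 10 non-hydrogen atoms. Beside C7, C8 bears a methyl group and its two ring neighbours, the methylene C2 and a methylene that carries no label. The three-membered ring consists of C8, C2 and that unlabelled methylene, with C7 and O1 outside it. C7 and C2 each carry two hydrogens, and no atom in either structure has a formal charge. All four changing bonds lie among O1, C7, C8 and C2. On the oxygen side, the O1-C7 bond breaks and the O1-C8 bond forms. In the carbon skeleton, the C8-C2 ring bond breaks and the C7-C2 bond forms. At the saddle point these reacting atoms make up a ring of four atoms. The product `C[O:1][C:8]1(C)C[CH2:2][CH2:7]1` is a cyclobutane, an isomer of the reactant: its new ring holds C7 as a methylene bonded to C2, and C8 now bears the methoxy group beside its methyl group. In this class one molecule passes through the saddle point; its barriers here are measured from the minimum at the reactant end of the path, at B3LYP-D3(BJ)/def2-SVP, on that level's own geometries and harmonic frequencies, the gas ideal at 1 atm, 298.15 K. Three terms lead from the electronic barrier to the free energy of activation: zero-point energy, thermal enthalpy, and minus the temperature times the entropy, each as a change. -4.9 kcal/mol: that is the correction of this step, whose barrier is 89.0 kcal/mol in electronic energy and 84.1 kcal/mol in free energy. -1.0 kcal/mol is the entropy term by itself: translation and nearly all rotation of the single molecule carry through to the saddle point unchanged. 92 steps of the class are counted: their median correction is -4.9 kcal/mol, and four of five run from -6.5 kcal/mol to -2.4 kcal/mol; this step's correction lies inside that range. For a further step of the class: its electronic barrier less 4.9 kcal/mol, margin 2.5 kcal/mol: enough in at least four of five counted steps. On this step the rule predicts 84.1 kcal/mol, the calculation finds 84.1 kcal/mol, 0.0 kcal/mol away, inside the margin.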